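`c1ccc([C:5]#[N+:4][S-:2])cc1.Fc1ccccc1[CH:6]=[CH2:8]`

C5-C6 and S2-C8 are the two bonds to be made in `c1ccc([C:5]#[N+:4][S-:2])cc1.Fc1ccccc1[CH:6]=[CH2:8]>>Fc1ccccc1[C@@H:6]1[C:5](c2ccccc2)=[N:4][S:2][CH2:8]1`. No bond is drawn as breaking. In `[S-:2][N+:4]#[C:5]c1ccccc1` a chain of three atoms carries the formal charges: S2 bears the negative charge and N4 the positive one, while C5, joined to N4 by a triple bond as drawn, carries an unsubstituted phenyl ring. In `[CH2:8]=[CH:6]c1ccccc1F` the double bond C6-C8 has two different ends: C6 carries a benzene ring with a fluorine atom ortho to the point of attachment, and C8 is a methylene end. The labels pair C5 with C6 and S2 with C8, so each end of the chain meets one alkene carbon. C6-C8 drops to a single bond. C5-N4 is drawn triple on the left and double on the right, and the formal charges on S2 and N4 are gone in `Fc1ccccc1[C@H:6]1[CH2:8][S:2][N:4]=[C:5]1c1ccccc1`. That molecule holds a five-membered ring in which sulfur and nitrogen are neighbours. Its ring runs C6, C5, N4, S2, C8, and C6 is drawn as a stereocentre of one configuration. C5 keeps its phenyl ring and C6 keeps its fluorinated ring.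

As drawn, from left to right, this step is a 1,3-dipolar cycloaddition of a nitrile sulfide to an alkene.

Two conventions apply to all that comes next. The bond orders are of Wiberg's kind, in the IAO basis and the charges are IAO charges. The setting, unless another is named: electronic energy, B3LYP-D3(BJ)/def2-SVP, the gas phase, with a barrier measured from the complex of the two partners.

The atoms to watch along the path are C5 and C6 on one side, S2 and C8 on the other. 25% into the stretch of the path in which the bonds change, the electronic energy at B3LYP-D3(BJ)/def2-SVP in the gas phase stands at 11.3 kcal/mol above the complex of the two partners; C5-C6 is 2.49 Å long (bond order 0.11), S2-C8 is 2.72 Å long (0.17). Where does the transition state lie? 44% of the stretch of the path in which the bonds change lies before the transition state. How high does it stand? The climb to it comes out as a 14.1 kcal/mol barrier at B3LYP-D3(BJ)/def2-SVP in the gas phase, in electronic energy, above the complex of the two partners, and as a 15.5 kcal/mol barrier at ωB97M-V/def2-TZVP//B3LYP-D3(BJ)/def2-SVP in the gas phase, in electronic energy, above the complex of the two partners. How far have the forming bonds come at the transition state? At the transition state the two forming bonds stand, on average, at 33% of their change in bond order; under 40% counts as early and over 60% as late, so it is early; the per cent of the stretch measures something else, the place on the way. The path has a single stage.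

Next in view are the same pairs again, C5 with C6 and S2 with C8. 50% into the stretch of the path in which the bonds change, the electronic energy at B3LYP-D3(BJ)/def2-SVP in the gas phase stands at 13.6 kcal/mol above the complex of the two partners; C5-C6 is 2.17 Å long (bond order 0.37), S2-C8 is 2.50 Å long (0.43). The path goes on beyond the point at 50% of that stretch: the energy there is still 44.7 kcal/mol above the minimum at the product end of the path. The calculation finds a reaction energy of -31.1 kcal/mol at B3LYP-D3(BJ)/def2-SVP in the gas phase, in electronic energy, between the minima at the two ends of the path. B3LYP-D3(BJ)/def2-SVP puts this step's reaction energy too high: on the same geometries ωB97M-V/def2-TZVP gives -41.2 kcal/mol.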